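Let us put on the board what the forecaster had in front of it. It could see the structures, the bonds that change and the question asked, and it could see none of the computed numbers. Here is the step: `c1cc(ccc1)C[C@H]1[C@H](c2ccccc2)[N:4](CCC[CH2:9][Br:2])[C@H](CC1=O)c1ccccc1>>c1cc(ccc1)[C@@H]1[N+:4]2(CCC[CH2:9]2)[C@H]([C@H](Cc2ccccc2)C(=O)C1)c1ccccc1.[Br-:2]`. The change drawn is a ring closure in which an amine drives out bromide from its own chain.

We read the drawing together. The reactant carries a six-membered ketone ring. A phenyl group stands on each ring carbon beside N4. N4 bears a four-carbon chain with Br2 on its terminal carbon C9. The product holds a new five-membered ring that shares one atom with the ketone ring. N4 carries a positive charge in the product, and bromide stands apart as an anion. N4-C9 forms and C9-Br2 breaks.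

The forecaster reasoned that the lone pair of N4 should attack C9 from the back. A neutral molecule would become a separated cation and anion in the gas phase, and nothing there could stabilize the developing charge. The forecaster concluded that the transition state should be late and strongly polarized. It reasoned that C9-Br2 should be clearly stretched and that N4-C9 should be fairly advanced. The forecaster argued that the phenyl-bearing carbons beside N4 would push against the chain and raise the barrier. A five-membered closure should also bend the line of nitrogen, carbon and bromine, and that bend should cost a little. The forecaster judged that a good leaving group and a fairly nucleophilic amine should work against these costs. It thought the phenyl rings might offer the departing bromide some stabilization.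

We turn to the calculation. Energies and structures were computed with OrbMol v2 (a neural network potential). Our convention is this: energies are gas-phase electronic energy, counted from the path's first minimum.

How high is the climb? For this ring closure the computation finds a barrier of 27.8 kcal/mol. The blind forecast of 27.0 kcal/mol for the barrier was 0.8 kcal/mol too low. The step as drawn comes with a reaction energy of 2.6 kcal/mol from the first minimum to the last, with the products still together as an ion pair. The path was followed from one initial conformer.

Now we look at the two changing bonds. The Wiberg bond orders come from GFN2-xTB. The saddle point carries N4-C9 with a bond order of 0.36 in the transition structure, beside C9-Br2 with a bond order of 0.52.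

We take the lengths of the breaking bond next. The reactant has C9-Br2 of length 1.95 Å at the reactant end, and the saddle point has C9-Br2 measuring 2.52 Å at the saddle. The forecast of 2.60 Å for C9-Br2 proved 0.08 Å too long.

That leaves the new bond. The product has an N4-C9 distance of 1.52 Å at the product end. The saddle point has N4-C9 at 2.00 Å at the saddle. The forecast of 2.00 Å for N4-C9 proved right to the printed digit. The potential imitates ωB97M-V in def2-TZVPD. The uphill reaction energy belongs to the gas phase. A polar solvent stabilises the ammonium and bromide ions, and there such a ring closure runs downhill.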